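We begin with the forecaster's first look at the board, where this step stands: `COC(=O)[C:4]1=[C:6](C=O)[CH2:5][O:7][C:8](=O)[CH2:3]1>>COC(=O)[C:4]([C:6](C=O)=[CH2:5])=[CH2:3].O=[C:8]=[O:7]`. As drawn, from left to right, this step is a retro-hetero-Diels-Alder loss of carbon dioxide from a 3,6-dihydro-2-pyranone to a diene. The forecaster saw a six-membered ring and expected it to unfold in a single concerted event.

Let us walk around the ring as drawn. C3 and C5 are the two methylene carbons, and C4 and C6 share the ring double bond. C4 carries the ester group, C6 carries the aldehyde group, and C8 is the carbonyl carbon joined to the ring oxygen O7. C3-C8 and C5-O7 break, and C8 leaves with O7 as carbon dioxide. C3-C4, C6-C5 and O7-C8 rise to double bonds, and C4-C6 drops to a single bond.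

The forecaster reasoned that the cost of this step would lie in a strong carbon-carbon bond and a strong carbon-oxygen bond, which would both have to be largely broken. It reasoned that the ester and the aldehyde would help somewhat, since both would end up conjugated with the new diene. The transition state was thought to inherit part of that benefit. A barrier should come from weighing that cost against that help. For the lengths, the forecaster reasoned that C5-O7 would be the weaker bond and should be clearly stretched. It expected C3-C8 to be the stronger bond and to stretch further in absolute terms. The forecaster pictured both bonds and the new diene at a middle stage of their change, and it expected a central transition state.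

Now we turn to the calculation, and we start at the saddle point itself. The saddle point has a single imaginary frequency of 605i cm-1, and the path runs in one stage. The carbon-carbon bond comes next on the board. The optimised structures give C3-C8 at 1.52 Å at the reactant end of the path and C3-C8 at 1.85 Å at the transition state. The forecast of 2.28 Å for C3-C8 was 0.43 Å too long. For the other breaking bond we write up C5-O7 at 1.43 Å at the reactant end of the path and C5-O7 at 2.09 Å at the transition state. The forecast of 2.05 Å for C5-O7 was 0.04 Å too short, which counts as a hit.

What does the motion across the saddle look like? C3-C8 makes up 68% of the stretching of the two breaking bonds in the imaginary mode, and C5-O7 makes up 32% of the stretching of the two breaking bonds in the imaginary mode.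

We need a yardstick for the next question: the bond orders are of Wiberg's kind, in the IAO basis and the charges are IAO charges, at B3LYP-D3(BJ)/def2-SVP. Reading the breaking bonds at the saddle point, we write C3-C8 with a bond order of 0.53 at the transition state and C5-O7 with a bond order of 0.32. The two bonds of the new diene carry C3-C4 with a bond order of 1.35 and C6-C5 with a bond order of 1.44. At the remaining two places we find O7-C8 with a bond order of 1.53 and C4-C6 with a bond order of 1.29. On the scale from reactant to product, C3-C8 has covered 44% of the way to its product bond order, and C5-O7 has covered 66% of the way to its product bond order. The two breaking bonds have made 55% of their change in bond order on average. Concerning the look of the saddle point, the blind forecast that the transition state would be central holds: the transition state is central.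

That leaves the energies, and we fix the convention on the board: energies are given in free energy (low modes after Grimme, 1 M) at ωB97X-D/def2-SVP//B3LYP-D3(BJ)/def2-SVP in the gas phase, unless something else is named, and a barrier is counted from the reactant at its lowest located minimum. For the step as a whole the calculation gives a -6.2 kcal/mol reaction energy in free energy (low modes after Grimme, 1 M) between the separate, relaxed molecules of the two sides at ωB97X-D/def2-SVP//B3LYP-D3(BJ)/def2-SVP in the gas phase. How high is the climb across the saddle? With the saddle point and the minima on both sides kept as optimised at B3LYP-D3(BJ)/def2-SVP, the barrier in free energy (low modes after Grimme, 1 M) above the reactant at its lowest located minimum in the gas phase comes to 41.0 kcal/mol at B3LYP-D3(BJ)/def2-SVP, 41.2 kcal/mol at B3LYP/6-31G(d), 36.7 kcal/mol at B3LYP-D3(BJ)/def2-TZVP, 46.2 kcal/mol at M06-2X/6-311+G(d,p) and 48.7 kcal/mol at ωB97X-D/def2-SVP. The blind forecast of 38.0 kcal/mol for the barrier in free energy (low modes after Grimme, 1 M) above the reactant at its lowest located minimum at ωB97X-D/def2-SVP//B3LYP-D3(BJ)/def2-SVP in the gas phase was 10.7 kcal/mol too low. For steps of this kind the more reliable ωB97M-V/def2-TZVP puts the reaction energy about 4 kcal/mol lower than ωB97X-D/def2-SVP does, which would make it about -10 kcal/mol in free energy for this step.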